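`CC(C)(C)O[C:6](=[CH2:2])[CH-:3][N+:4](C)=[CH2:5]>>CC(C)(C)O[C:6]1=[CH:3][N:4](C)[CH2:5][CH2:2]1`

`C[N+:4]([CH-:3][C:6](C(F)F)=[CH2:2])=[CH2:5]>>C[N:4]1[CH:3]=[C:6](C(F)F)[CH2:2][CH2:5]1`

The two reactions shown share their class: either one, taken from left to right as drawn, is a 1,5-electrocyclisation of a C-vinyl azomethine ylide.

The single change between the two structures is the group on C6: the tert-butoxy member carries a tert-butoxy group there, bound through its oxygen, and the difluoromethyl member carries a difluoromethyl group, bound through its carbon. The left-hand side of each reaction is an open chain. C2 is a methylene end doubly bonded to C6, C6 is singly bonded to C3, and C3 bears a formal negative charge. C3 is bonded to N4, which bears a formal positive charge and is doubly bonded to the methylene end C5. The right-hand side of each reaction is a neutral five-membered ring containing one nitrogen. In both reactions, the right-hand side has one bond that the left-hand side lacks: the new bond C5-C2, which closes the ring. C3-C6 rises to a double bond. N4-C5 drops to a single bond, and C6-C2 drops to a single bond. Both formal charges are gone. The changed group therefore sits on an atom whose bonds change, on each side of both reactions. On the left, C6 is an atom of the C6-C2 double bond; on the right, it is the ring atom of the C3-C6 double bond. C6 is bonded to C2, so the group stands next to the new bond C5-C2, on neither of its atoms.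

Structures are not part of the comparison: reactants and products are those optimised at B3LYP-D3(BJ)/def2-SVP for both levels; both reaction energies are defined alike: the difference between the reactant and the product, each at its lowest located minimum, with the left-hand side subtracted; a difference of 1.0 kcal/mol or less is too close to call; above that, the lower reaction energy is the more negative or less positive one; gas phase and electronic energy are common to the four reaction energies.

At B3LYP/def2-SVP the tert-butoxy member shows a reaction energy of -36.2 kcal/mol, the difluoromethyl member one of -39.9 kcal/mol; the difluoromethyl member's reaction energy is the lower of the two, by 3.7 kcal/mol.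

The tert-butoxy member has a reaction energy of -35.6 kcal/mol at B3LYP-D3(BJ)/def2-SVP, the difluoromethyl member one of -39.9 kcal/mol; the difference comes to 4.3 kcal/mol, and the lower value belongs to the difluoromethyl member.

The difference, the difluoromethyl member's reaction energy less the tert-butoxy member's, is itself a reaction energy: that of a formal exchange, the difluoromethyl member's reaction run forwards and the tert-butoxy member's run backwards.

The shifts from B3LYP/def2-SVP to B3LYP-D3(BJ)/def2-SVP are +0.6 kcal/mol (the tert-butoxy member) and 0.0 kcal/mol (the difluoromethyl member); the difference reads -3.7 kcal/mol at B3LYP/def2-SVP and -4.3 kcal/mol at B3LYP-D3(BJ)/def2-SVP and so changes by 0.6 kcal/mol.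

For this class the count runs over 122 pairs, which draw on 78 reactions: signs aside, the median is 0.6 kcal/mol for a reaction energy's shift and 0.2 kcal/mol for a difference's change, and 0.7 kcal/mol bounds the change in eight pairs out of ten; a lower member is named at B3LYP/def2-SVP in 107 pairs; at B3LYP-D3(BJ)/def2-SVP that member stays lower in 105, gives way in none, and the call is too close in 2; this pair was itself counted.

Looking ahead to the next pair of this class, carry the difference at B3LYP/def2-SVP over unchanged; eight times out of ten the difference at B3LYP-D3(BJ)/def2-SVP lies within 0.7 kcal/mol of that; the ranking is kept in 105 of 107 ranked pairs; single reaction energies are shifted at least twice as much, 0.6 kcal/mol against 0.2 kcal/mol in the median; the 0.7 kcal/mol reflects how the differences scatter, not how accurate either level is.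

This pair's own difference changes by 0.6 kcal/mol between the two settings, within the rule's 0.7 kcal/mol; at B3LYP/def2-SVP as at B3LYP-D3(BJ)/def2-SVP, the lower reaction energy belongs to the difluoromethyl member.

How often such an estimate holds was counted on some computed cases of the class; for further cases it may hold less often.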